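The trifluoromethyl member: `O=c1o[cH:4][c:6](C(F)(F)F)[cH:1][cH:8]1.c1csc([C:2]#[CH:5])c1>>O=C1O[C@H:4]2[C:6](C(F)(F)F)=[CH:1][C@@H:8]1[C:2](c1cccs1)=[CH:5]2`

The methyl member: `C[c:6]1[cH:1][cH:8]c(=O)o[cH:4]1.c1csc([C:2]#[CH:5])c1>>C[C:6]1=[CH:1][C@@H:8]2C(=O)O[C@H:4]1[CH:5]=[C:2]2c1cccs1`

The two reactions drawn here belong to one class: read from left to right, each is a Diels-Alder reaction of a 2-pyrone with an alkyne.

What stays the same in both: the alkyne partner, a thiophene ring with an ethynyl group on the carbon next to sulfur, and the six-membered pyrone ring, a cyclic ester. Going round that ring from the ring oxygen, the atoms are C4, C6, C1, C8 and then the carbonyl carbon. In the alkyne, C2 carries the thiophene ring and C5 is the terminal carbon, with its hydrogen.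

Two bonds form, C8-C2 and C4-C5, and the drawing breaks none. C4 and C8 are the two ends of the four-carbon stretch of the pyrone, so the alkyne bridges them. Inside that stretch, C1-C6 rises to a double bond, while C8-C1 and C6-C4 each drop to a single bond. C2-C5 goes from triple to double.

The one change: the trifluoromethyl member has a trifluoromethyl group on C6, and the methyl member has a methyl group on that atom. C6 forms no new bond itself. It stands next to C4, which gains the new bond to C5.

Each product is a bridged bicyclic lactone. The ester bridge links C4 and C8, the thiophene ring stays on C2, and the varied group stays on C6, now part of the C1-C6 double bond.

No structure is optimised anew in the solvent model: the geometries are the gas-phase ones; the numbers compared are electronic energies at B3LYP-D3(BJ)/def2-SVP; either member's barrier starts from the separated molecules; gaps of 1.0 kcal/mol or less are left uncalled.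

The barriers in the gas phase are 13.8 kcal/mol for the trifluoromethyl member and 16.1 kcal/mol for the methyl member; the trifluoromethyl member's is the lower by 2.3 kcal/mol.

In a conductor-like polarizable continuum model of acetonitrile the barrier is 14.3 kcal/mol for the trifluoromethyl member and 16.6 kcal/mol for the methyl member: the two lie 2.3 kcal/mol apart, and the trifluoromethyl member has the lower barrier.

The change from the gas phase to the conductor-like model of acetonitrile moves the trifluoromethyl member's barrier by +0.5 kcal/mol and the methyl member's by +0.5 kcal/mol: taken as the methyl member's barrier less the trifluoromethyl member's, the gap is +2.3 kcal/mol before the change and after, no move to the tenth.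

Among 533 counted pairs that 315 reactions of the class form, by size, the median move is 1.2 kcal/mol for a barrier and 0.5 kcal/mol for a gap, and eight gaps of ten move by 0.9 kcal/mol or less; counted over the 344 pairs whose gap is called in the gas phase: the same order in the conductor-like model of acetonitrile in 308, the other order in none, too close to call in 36; this pair is among those counted.

For a further pair of this class, the gap in the conductor-like model of acetonitrile is estimated as the gap in the gas phase, plus or minus 0.9 kcal/mol in eight cases of ten; the barriers themselves move at least twice as far: 1.2 kcal/mol in the median against 0.5 kcal/mol; how true the continuum model is lies outside these numbers.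

For this pair the gap's move is 0.0 kcal/mol: within the 0.9 kcal/mol of eight in ten; and the order stands: the lower barrier is the trifluoromethyl member's in the gas phase and in the conductor-like model of acetonitrile.

How often such an estimate holds was counted on some computed cases of the class; for further cases it may hold less often.

With the geometries unchanged, a better level, ωB97M-V/def2-TZVP, gives gas-phase barriers of 24.6 kcal/mol for the trifluoromethyl member and 24.9 kcal/mol for the methyl member. By those values the two barriers are too close to rank. In acetonitrile, by the same solvent shifts as above, they become 25.1 kcal/mol for the trifluoromethyl member and 25.4 kcal/mol for the methyl member, so there the two barriers are too close to rank.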